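How high is the barrier for this molecule to give off ethene, and what margin do I keep on a further step of the same sort?

Start with what sits at the reacting atoms as drawn in `C#C/[CH:2]=[CH:3]\[C:9](C)(C)[CH2:5][CH3:6]>>C#C[CH2:2][CH:3]=[C:9](C)C.[CH2:6]=[CH2:5]`: C2 carries the ethynyl group and one hydrogen, C3 carries one hydrogen, and C9 carries two methyl groups. A carbon-hydrogen bond forms, a carbon-carbon bond breaks, a carbon-hydrogen bond breaks, two carbon-carbon single bonds become double bonds and a carbon-carbon double bond becomes a single bond: this pattern the step shares with the other members of its class, steps that start from one molecule, all from two public data sets, all recomputed at one level. The class takes in which changing bonds share an atom and leaves out all else in a structure; in size the members go up to 10 non-hydrogen atoms.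

The reactant `C#C/[CH:2]=[CH:3]\[C:9](C)(C)[CH2:5][CH3:6]` is an open carbon chain with a triple bond at one end, then the C3-C2 double bond, then the quaternary carbon C9. Besides its two methyl groups, C9 holds an ethyl group, with C5 as the methylene and C6 as the methyl end. H6 is one of the three hydrogens on C6. The reacting atoms are C2, C3, C9, C5, C6 and H6, and at the saddle point they form a ring of six atoms. The C6-H6 bond breaks and the C2-H6 bond forms. The C9-C5 bond breaks, and C5-C6 rises to a double bond, which gives ethene, `[CH2:6]=[CH2:5]`. C9-C3 rises to a double bond and C3-C2 drops to a single bond. The other product, `C#C[CH2:2][CH:3]=[C:9](C)C`, has a new methylene at C2, bearing H6, and a new double bond between C3 and C9.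

Both barriers count from the minimum at the reactant end of the path, at B3LYP-D3(BJ)/def2-SVP in the gas phase, with geometries and harmonic frequencies of that level; in this class one molecule passes through the saddle point. Vibrations keep half a quantum each even at absolute zero: the zero-point energy; its change on the way to the saddle point goes into the barrier. For this step the calculation gives 55.2 kcal/mol in electronic energy and 50.1 kcal/mol with zero-point energy: its correction is -5.1 kcal/mol. Among 41 steps of this class the correction runs from -5.2 kcal/mol to -3.6 kcal/mol in four cases of five, with -4.3 kcal/mol as its median; the step told here lies inside that range. To estimate a further step of this class, take 4.3 kcal/mol off its electronic barrier and expect to be within 0.9 kcal/mol, as for at least four in five counted steps. The rule's answer for this step is 50.9 kcal/mol, the calculated barrier 50.1 kcal/mol; they part by 0.8 kcal/mol: inside the margin.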